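Two bonds have to be made in `C[Si](C)(C)[c:4]1c(=O)o[cH:7][cH:6][cH:2]1.FC(F)[C:3]#[CH:5]>>C[Si](C)(C)[C@@:4]12C(=O)O[C@@H:7]([CH:6]=[CH:2]1)[CH:5]=[C:3]2C(F)F`: C4-C3 and C7-C5. As drawn, from left to right, this step is a Diels-Alder reaction of a 2-pyrone with an alkyne. Neither reactant loses an atom in the drawing, and the connections present on the left all remain on the right; what changes among them is their multiplicity. The first reactant is a pyrone, a six-membered ring of five carbons and one oxygen, with a carbonyl group on the carbon beside that oxygen. C4 bears the trimethylsilyl group and stands next to the carbonyl carbon. C7 bears a hydrogen and stands next to the ring oxygen. The two lie opposite each other in the ring, linked on one side through C2 and C6 and on the other through the carbonyl carbon and the ring oxygen. The second reactant is a terminal alkyne of three carbons: C5 carries a hydrogen and C3 carries the difluoromethyl group. The product is a bicyclic lactone in which three six-membered rings share two bridgehead atoms. Those bridgeheads are C4 and C7, and the trimethylsilyl and difluoromethyl groups stand on the neighbouring carbons C4 and C3. C4-C2 drops to a single bond, and C6-C7 drops to a single bond. C2-C6 rises to a double bond. C3-C5 is drawn as a triple bond in the alkyne and as a double bond in the product. The comparison is of electronic energies in the gas phase; a reaction energy is the difference between the separate, relaxed molecules of the two sides; one set of geometries, optimised at B3LYP-D3(BJ)/def2-SVP, serves both levels. The reaction energy of this step is -38.9 kcal/mol at B3LYP-D3(BJ)/def2-SVP, -29.5 kcal/mol at B3LYP-D3(BJ)/def2-TZVP; the shift is +9.4 kcal/mol. Over 389 counted steps of this class, the same change of level shifts the reaction energy by +7.0 kcal/mol in the median, by +6.3 kcal/mol to +8.0 kcal/mol in eight of ten; this step is among those counted and lies over that span. As to a further step of the class, the class's rule gives its reaction energy at B3LYP-D3(BJ)/def2-TZVP as the one at B3LYP-D3(BJ)/def2-SVP plus 7.0 kcal/mol, with a margin of 1.0 kcal/mol, that span's farthest reach from its median; that margin is on the change of level alone. This step by the rule: -38.9 kcal/mol plus 7.0 kcal/mol comes to -31.9 kcal/mol, against -29.5 kcal/mol at B3LYP-D3(BJ)/def2-TZVP, a gap of 2.4 kcal/mol, outside the margin. With the geometries unchanged, a better level, ωB97M-V/def2-TZVP, gives this step a reaction energy of -39.4 kcal/mol.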